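`CO[C:8]1=[N:2][C@@H:5](c2ccc(C(C)=O)cc2)[CH2:3]1`

Which of the bonds C3-C5, C3-C8, N2-C5 and C8-N2 have to be made or broken in `CO[C:8]1=[N:2][C@@H:5](c2ccc(C(C)=O)cc2)[CH2:3]1>>CO[C:8](/[N:2]=[CH:5]/c1ccc(C(C)=O)cc1)=[CH2:3]`, and how high is the barrier of this step? As drawn, from left to right, this step is a four-electron ring opening of a 1-azetine. The reactant `CO[C:8]1=[N:2][C@@H:5](c2ccc(C(C)=O)cc2)[CH2:3]1` has a ring of four atoms: one nitrogen, N2, and three carbons, C3, C5 and C8. C8 carries the double bond to N2 and, outside the ring, a methoxy group bonded through its oxygen. N2 is bonded to C8 and C5 alone and bears neither hydrogen nor substituent. C5 is a stereocentre: it bears one hydrogen and a para-acetylphenyl group, and its ring bonds go to N2 and C3. C3 is a methylene group between C5 and C8. Of the four ring bonds, one breaks: C3-C5. The bond C3-C8 rises to a double bond, N2-C5 rises to a double bond, and C8-N2 drops to a single bond. The methoxy group, the benzene ring and the acetyl group keep all their bonds, and every hydrogen stays on its carbon. The product `[CH2:3]=[C:8](/[N:2]=[CH:5]/c1ccc(C(C)=O)cc1)OC` is an open chain in which C3 is a terminal methylene group and C8 bears the methoxy group on a carbon-carbon double bond. C5 has become a carbon with a double bond to nitrogen, holding its hydrogen and its aryl group, and it is a stereocentre no longer. As drawn, C8 and the aryl group stand trans across N2-C5. Counted from the reactant at its lowest located minimum; in this class one molecule passes through the saddle point; all at B3LYP-D3(BJ)/def2-SVP in the gas phase, the geometries and harmonic frequencies too. The energy that vibrations keep at absolute zero, the zero-point energy, differs between starting point and saddle point: that difference is added. 29.0 kcal/mol in electronic energy, 27.2 kcal/mol with zero-point energy: a correction of -1.8 kcal/mol. 329 reactions counted for the class: a median correction of -1.8 kcal/mol, four in five between -2.1 kcal/mol and -1.5 kcal/mol. A margin of 0.3 kcal/mol around the electronic barrier less 1.8 kcal/mol took in at least four in five of these reactions: keep it for a further reaction. Here: 27.2 kcal/mol with the median correction, 27.2 kcal/mol by the calculation: 0.0 kcal/mol apart, inside the margin.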